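Which bonds have to be made and broken in `C[Si](C)(C)C[C@@H:9]1[CH:5]=[CH:7][CH2:1][S@:8](=O)[O:6]1>>C[Si](C)(C)C/[CH:9]=[CH:5]/[CH:7]=[CH2:1].O=[S:8]=[O:6]`? The step drawn here, read from left to right, is a retro-hetero-Diels-Alder loss of sulfur dioxide from a sultine to a diene. Two bonds break, C1-S8 and C9-O6. What becomes of the bonds that stay? C1-C7 rises to a double bond, C5-C9 rises to a double bond, and O6-S8 rises to a double bond, while C7-C5 drops to a single bond.

Now look at each molecule, beginning on the left. You have `C[Si](C)(C)C[C@@H:9]1[CH:5]=[CH:7][CH2:1][S@:8](=O)[O:6]1`, a six-membered ring that runs C9, C5, C7, C1, S8, O6 and back to C9. C5 and C7 share the ring's one double bond, and C1 is a methylene. S8 is bonded to C1 and O6 and carries a second oxygen outside the ring through a double bond. What sits on C9? A hydrogen and a trimethylsilylmethyl group, which is a methylene joined to a silicon with three methyl groups. Both C9 and S8 are drawn as stereocentres.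

And on the right? You have two molecules. One is `O=[S:8]=[O:6]`, in which S8 holds O6 and the other oxygen. The other is the diene `[CH2:1]=[CH:7]/[CH:5]=[CH:9]/C[Si](C)(C)C`, an open chain running C1, C7, C5, C9. C1 is now a terminal methylene, C9 carries the trimethylsilylmethyl group, and the double bond between C5 and C9 is drawn trans.

One set of geometries, optimised at B3LYP-D3(BJ)/def2-SVP, serves both levels; by reaction energy is meant the difference between the separate, relaxed molecules of the two sides; the energies are electronic, in the gas phase. This step's reaction energy is 6.6 kcal/mol at B3LYP/def2-SVP and 16.2 kcal/mol at B3LYP-D3(BJ)/def2-SVP: a shift of +9.6 kcal/mol. Among the 326 steps counted for this class, the median shift is +7.7 kcal/mol and eight of ten fall between +6.0 kcal/mol and +8.9 kcal/mol; among those counted, this step lies over that span. With a further step of this class in hand, the reaction energy at B3LYP-D3(BJ)/def2-SVP is estimated as the one at B3LYP/def2-SVP plus 7.7 kcal/mol, with a margin of 1.7 kcal/mol, that span's farthest reach from its median; what the margin covers is the shift's spread among the counted steps, not the error of either level. Worked on this step, 6.6 kcal/mol plus 7.7 kcal/mol makes 14.3 kcal/mol, against 16.2 kcal/mol at B3LYP-D3(BJ)/def2-SVP, a gap of 1.9 kcal/mol, outside the margin. A basis as small as def2-SVP describes oxidised sulfur poorly. This step's reaction energy is better taken from ωB97M-V/def2-TZVP, which on the same geometries gives +9.1 kcal/mol.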